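In `C[C@@H:7](Cc1ccccc1)[C:1](=O)[CH:6]=[N+:9]=[N-:3]>>C[C@@H:7](Cc1ccccc1)[CH:6]=[C:1]=O.[N:9]#[N:3]`, C7-C6 forms, C7-C1 breaks and C6-N9 breaks. The step drawn here, read from left to right, is a Wolff rearrangement. The reactant is a diazo ketone. C1 is its carbonyl carbon, double-bonded to oxygen and joined on one side to C6 and on the other to C7. C6 carries one hydrogen and the diazo group, in which N9 bears the positive formal charge and the terminal N3 bears the negative one. C7 is a stereocentre carrying a hydrogen, a methyl group and a benzyl group, whose methylene carbon links it to the phenyl ring. The product side holds two separate molecules, neither with a formal charge. One is a ketene, in which C7 has passed from C1 to C6. In that molecule C1-C6 rises to a double bond, and C1 then has two partners, C6 and the oxygen, forming an unbranched chain of C6, C1 and oxygen. The other molecule is dinitrogen, made up of N9 and N3, and N9-N3 is drawn as a triple bond there, where the diazo group has it double. One set of geometries, optimised at B3LYP-D3(BJ)/def2-SVP, serves both levels; each reaction energy is taken between the separate, relaxed molecules of the two sides; electronic energies in the gas phase are used throughout. This step's reaction energy is -20.7 kcal/mol at B3LYP-D3(BJ)/def2-SVP and -26.5 kcal/mol at B3LYP-D3(BJ)/def2-TZVP: a shift of -5.8 kcal/mol. In this class, with 110 steps counted, the same change of level shifts the reaction energy by -5.9 kcal/mol in the median, by -6.4 kcal/mol to -5.3 kcal/mol in eight of ten; among those counted, this step lies inside that span. For a further step in this class, take 5.9 kcal/mol off the value at B3LYP-D3(BJ)/def2-SVP, and the result estimates that step's reaction energy at B3LYP-D3(BJ)/def2-TZVP, with a margin of 0.6 kcal/mol, as far as that span reaches from the median; the margin is on the shift between the two levels alone, not on how accurate either level is. Worked on this step, -20.7 kcal/mol less 5.9 kcal/mol makes -26.6 kcal/mol; the value computed at B3LYP-D3(BJ)/def2-TZVP is -26.5 kcal/mol, 0.1 kcal/mol away, inside the margin.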